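In the reactant `N#Cc1ccc(C[CH2:1][C:9](=O)[CH:5]=[N+:3]=[N-:4])cc1`, C9 is a carbonyl carbon with two carbon neighbours, C1 on one side and C5 on the other. C5 carries one hydrogen and the diazo unit, which is attached through N3 and ends in N4; as drawn, N3 bears the formal positive charge and N4 the formal negative charge. C1 is a methylene carbon, and its other neighbour is a second methylene carbon. That second methylene carbon is joined to a benzene ring, and the ring carries a cyano group para to this chain. Neither the ring nor the cyano group lies on a reacting atom. With its reacting atoms labelled, the reactant is `N#Cc1ccc(C[CH2:1][C:9](=O)[CH:5]=[N+:3]=[N-:4])cc1`, and the whole reaction is `N#Cc1ccc(C[CH2:1][C:9](=O)[CH:5]=[N+:3]=[N-:4])cc1>>N#Cc1ccc(C[CH2:1][CH:5]=[C:9]=O)cc1.[N:3]#[N:4]`.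

In this step, the alkyl chain moves from the carbonyl carbon to the neighbouring diazo carbon, and the nitrogen unit departs. C1-C5 forms, while C1-C9 breaks and C5-N3 breaks. C9-C5 rises to a double bond. N3-N4 rises to a triple bond, and these two nitrogen atoms leave as dinitrogen, `N#N`. The organic product is the ketene `N#Cc1ccc(C[CH2:1][CH:5]=[C:9]=O)cc1`. In it, the oxygen remains on C9, whose two neighbours are now this oxygen and C5. C5 keeps its hydrogen and now bears C1. The second methylene carbon still links C1 to the benzene ring, and the cyano group stays para to the chain.

This reaction's class has a card, which rests on 56 reactions of our own computing; each is, as drawn, a Wolff rearrangement, and has a path that joins its two ends; all of them start from a diazoketone in which a primary carbon shifts (Wolff). The level is ωB97M-V/def2-TZVP//B3LYP-D3(BJ)/def2-SVP in the gas phase, the energies are electronic, and a barrier counts from the minimum at the reactant end of the path. From 33.0 kcal/mol to 36.1 kcal/mol run the middle eight tenths of the card's barriers; the median of all is 34.0 kcal/mol. Tried on its own members, each left out in turn, the median of the others misses the calculated barrier by 1.0 kcal/mol on the mean; 88% of these estimates lie within two kcal/mol. For this reaction the estimate, the median of the other members, is 34.0 kcal/mol. The barrier from the calculation itself is 33.5 kcal/mol. Against the card's middle eight tenths this barrier lies inside the span. At 0.5 kcal/mol too high, the estimate's miss is about as large as the card's mean error of 1.0 kcal/mol. At the saddle point, C1-C5 measures 2.20 Å to 2.24 Å in eight of ten of the card's reactions, 2.22 Å by the card's estimate and 2.22 Å in the calculation; C1-C9 measures 1.59 Å to 1.64 Å in eight of ten of the card's reactions, 1.60 Å by the card's estimate and 1.60 Å in the calculation; C5-N3 measures 2.11 Å to 2.23 Å in eight of ten of the card's reactions, 2.19 Å by the card's estimate and 2.21 Å in the calculation. As judged by how far its bonds have changed, the saddle point is central.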